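The bonds at issue in `C1[C@H]2[C@@]3([C:3](C(C(C)C)=C2)[C@]1([C@@H]1CC[C@@H](C)[C@H]1C3)C=O)/C=N/OCc1c(Cl)cccc1.c1ccc(S(=O)(=O)[CH:9]=[CH2:2])cc1>>c1(c(cccc1)Cl)CO/N=C/[C@@]12[C@@H]3C[C@@]([C@H]4[C@@H]([C@@H](CC4)C)C2)(C=O)[C@@:3]1([CH2:2][CH:9]S(=O)(=O)c1ccccc1)C(C(C)C)=C3` are C3-C2, which forms, and C2-C9, which becomes a single bond; no bond breaks. The drawing shows an addition of a carbon radical to an alkene with an acceptor group. In the substrate, C3 carries no hydrogen and has three carbon neighbours: the alkene carbon that bears the isopropyl group, the carbon that bears the formyl group and the carbon that bears the oxime ether. In the phenyl vinyl sulfone, C2 is the methylene end of the alkene, and C9 holds one hydrogen and the phenylsulfonyl group. In the product, C3 has four carbon neighbours, C2 is a methylene group between C3 and C9, and the radical centre is C9, next to sulfur.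

Two questions concern the geometry. How far apart are C3 and C2 in the transition structure? And how much of the change in C2-C9 appears there? The optimised transition state has C3-C2 at 2.35 Å in the transition structure, and the new bond in the product has C3-C2 at 1.54 Å at the product end of the path. For the alkene carbons, the computed lengths are C2-C9 at 1.32 Å at the start of the path, C2-C9 at 1.35 Å at the transition state and C2-C9 at 1.48 Å at the product end of the path.

How high is the barrier, and what is the energy of the whole step? For what comes next, the measure is gas-phase free energy (low modes after Grimme, 1 atm and 298 K), from the complex of the two partners. A neural network potential named OrbMol v2 provided both energies and geometries. The addition has a barrier of 3.3 kcal/mol. For the step as a whole, the computation returns a -30.6 kcal/mol reaction energy between the two end minima. The barrier starts from one conformer and arrangement of the partners, and a lower one is not ruled out. The potential approximates ωB97M-V/def2-TZVPD.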